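`O=[C:7]1[CH:2]=[C:4](C(F)(F)F)[C@@H:9]1c1ccncc1`

The question asks what barrier and what reaction energy the step below shows at each of six levels of theory, and what shift each level brings against the level at which the geometries were found. The four-membered ring as drawn holds C7, C2, C4 and C9. C7 carries the carbonyl oxygen and stands between C2 and C9. C4 carries the trifluoromethyl group, C9 carries the pyridine ring and one hydrogen, and C2 carries one hydrogen. The step is `O=[C:7]1[CH:2]=[C:4](C(F)(F)F)[C@@H:9]1c1ccncc1>>O=[C:7]=[CH:2]/[C:4](C(F)(F)F)=[CH:9]/c1ccncc1`. In it C7-C9 breaks and the ring opens, C7-C2 rises to a double bond, C4-C9 rises to a double bond, and C2-C4 drops to a single bond. The step drawn here, read from left to right, is an electrocyclic ring opening of a cyclobutenone to a vinylketene. The saddle point and the minima on both sides were optimised at B3LYP-D3(BJ)/def2-SVP in gas phase. What barrier and what reaction energy belong to that level? What does its dispersion term do to the barrier? And what do the other levels give on the same structures?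

Unless something else is named, an energy here is an electronic energy at B3LYP-D3(BJ)/def2-SVP in the gas phase, and a barrier is counted from the reactant at its lowest located minimum. The calculation gives a barrier in electronic energy above the reactant at its lowest located minimum at B3LYP-D3(BJ)/def2-SVP in the gas phase that comes to 19.7 kcal/mol. For the two sides of the step it yields a reaction energy of -5.6 kcal/mol in electronic energy between the separate, relaxed molecules of the two sides at B3LYP-D3(BJ)/def2-SVP in the gas phase.

Every other level is a single point on these optimised structures. With the dispersion term left out, the step has a barrier in electronic energy above the reactant at its lowest located minimum at B3LYP/def2-SVP//B3LYP-D3(BJ)/def2-SVP in the gas phase that comes to 19.9 kcal/mol. Its two sides show a reaction energy of -5.6 kcal/mol in electronic energy between the separate, relaxed molecules of the two sides at B3LYP/def2-SVP//B3LYP-D3(BJ)/def2-SVP in the gas phase. At B3LYP-D3(BJ)/def2-SVP, in electronic energy, the D3(BJ) dispersion term moves the barrier, counted from the reactant at its lowest located minimum, by 0.3 kcal/mol, which counts as about the same.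

Next the step shows a barrier in electronic energy above the reactant at its lowest located minimum at M06-2X/6-31G(d)//B3LYP-D3(BJ)/def2-SVP in the gas phase that comes to 23.8 kcal/mol. Beside it stands a reaction energy of -3.4 kcal/mol in electronic energy between the separate, relaxed molecules of the two sides at M06-2X/6-31G(d)//B3LYP-D3(BJ)/def2-SVP in the gas phase. In electronic energy in the gas phase, the change from B3LYP-D3(BJ)/def2-SVP to M06-2X/6-31G(d)//B3LYP-D3(BJ)/def2-SVP raises the barrier, counted from the reactant at its lowest located minimum, by 4.1 kcal/mol.

The computed step then has a barrier in electronic energy above the reactant at its lowest located minimum at PBE0-D3(BJ)/def2-TZVP//B3LYP-D3(BJ)/def2-SVP in the gas phase that comes to 21.7 kcal/mol. Its two sides show a reaction energy of -1.7 kcal/mol in electronic energy between the separate, relaxed molecules of the two sides at PBE0-D3(BJ)/def2-TZVP//B3LYP-D3(BJ)/def2-SVP in the gas phase. In electronic energy in the gas phase, the change from B3LYP-D3(BJ)/def2-SVP to PBE0-D3(BJ)/def2-TZVP//B3LYP-D3(BJ)/def2-SVP raises the barrier, counted from the reactant at its lowest located minimum, by 2.0 kcal/mol.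

The step further shows a barrier in electronic energy above the reactant at its lowest located minimum at ωB97X-D/def2-TZVP//B3LYP-D3(BJ)/def2-SVP in the gas phase that comes to 24.7 kcal/mol. With it goes a reaction energy of -1.1 kcal/mol in electronic energy between the separate, relaxed molecules of the two sides at ωB97X-D/def2-TZVP//B3LYP-D3(BJ)/def2-SVP in the gas phase. In electronic energy in the gas phase, the change from B3LYP-D3(BJ)/def2-SVP to ωB97X-D/def2-TZVP//B3LYP-D3(BJ)/def2-SVP raises the barrier, counted from the reactant at its lowest located minimum, by 5.0 kcal/mol.

The same saddle point finally has a barrier in electronic energy above the reactant at its lowest located minimum at ωB97M-V/def2-TZVP//B3LYP-D3(BJ)/def2-SVP in the gas phase that comes to 24.5 kcal/mol. The two sides show a reaction energy of -1.8 kcal/mol in electronic energy between the separate, relaxed molecules of the two sides at ωB97M-V/def2-TZVP//B3LYP-D3(BJ)/def2-SVP in the gas phase. In electronic energy in the gas phase, the change from B3LYP-D3(BJ)/def2-SVP to ωB97M-V/def2-TZVP//B3LYP-D3(BJ)/def2-SVP raises the barrier, counted from the reactant at its lowest located minimum, by 4.8 kcal/mol.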